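The forecaster could see the two drawn structures, the list of bonds that change, and the method to be used. It could see no energy, no distance and no geometry from the calculation itself.

The starting material is `[O:2]=[C:7]1C[CH:3](O)C1`, a four-membered ring with a ketone at C7 and a hydroxyl group on C3, the carbon across the ring. With labels on the reacting atoms the step is written `O[CH:3]1C[C:7](=[O:2])C1>>O[C-:3]1C[C+:7]([OH:2])C1`. H3 sits on C3 at the start and on the carbonyl oxygen O2 at the end. C3-H3 breaks and O2-H3 forms. As drawn, the product carries a negative formal charge on C3 and a positive one on C7. Counting C3, one ring methylene, C7, O2 and H3, the reacting atoms close a ring of five.

The forecaster reasoned that H3 would travel as a proton and leave its electron pair on C3. It thought that the hydroxyl group on C3 would give the new negative charge no help. It held that the oxygen on C7 would steady the positive charge there, but that a species with separated charges and nothing around it would still lie high above the neutral ketone. The barrier was expected to sit above that cost, with the cramped five-atom ring expected to add something on top. From a product so costly the forecaster concluded that the transition state should look like the product. It expected C3-H3 to be stretched a good way, and it expected O2-H3 to be close to an ordinary hydroxyl bond length.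

Now the calculation. On the course of the transfer, the path runs in one stage, and along the path C3-H3 and O2-H3 change together. The hydrogen starts with C3-H3 measuring 1.11 Å at the reactant end of the path. At the saddle point the calculation gives 1.13 Å for O2-H3 and 1.67 Å for C3-H3 at the transition state, and the journey ends with O2-H3 measuring 0.97 Å at the product end of the path. The saddle point has a single imaginary frequency of 864i cm-1.

A word on terms: by bond order is meant the Wiberg bond order in the IAO basis, by charge the IAO charge. The calculation gives an O2-H3 bond order of 0.55 at the transition state and a C3-H3 bond order of 0.34. The carbonyl bond is touched as well, with a C7-O2 bond order of 1.26. The calculation puts a charge of 0.11 e on H3 at the reactant end of the path, against a charge of 0.23 e on H3 at the transition state.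

For the energies a convention is needed: energies are given in electronic energy at B3LYP-D3(BJ)/def2-SVP in the gas phase, unless something else is named, and a barrier is counted from the minimum at the reactant end of the path. The calculation gives an 87.5 kcal/mol barrier in electronic energy above the minimum at the reactant end of the path at B3LYP-D3(BJ)/def2-SVP in the gas phase. For the whole step it gives a reaction energy of 77.2 kcal/mol in electronic energy between the minima at the two ends of the path at B3LYP-D3(BJ)/def2-SVP in the gas phase.

That leaves the guesses, one at a time. On the height of the climb, the blind forecast of 68.0 kcal/mol for the barrier in electronic energy above the minimum at the reactant end of the path at B3LYP-D3(BJ)/def2-SVP in the gas phase came out 19.5 kcal/mol too low. On where the saddle point lies along the path, the blind forecast that the transition state would be late holds: this is a late transition state. On the new bond to oxygen, the blind forecast of 1.15 Å for O2-H3 at the transition state came out 0.02 Å too long, which counts as a hit. On the bond from carbon to hydrogen, the forecast of 1.50 Å for C3-H3 came out 0.17 Å too short.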